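`C[C:7](=[CH2:1])[CH2:8][S:2][C:5]#[N:4]>>C[C:7]([CH2:1][N:4]=[C:5]=[S:2])=[CH2:8]`

`CC(=O)[C:7](=[CH2:1])[CH2:8][S:2][C:5]#[N:4]>>CC(=O)[C:7]([CH2:1][N:4]=[C:5]=[S:2])=[CH2:8]`

One class holds both reactions shown: taken from left to right as drawn, either one is a [3,3]-sigmatropic rearrangement of an allylic cyanate or thiocyanate to an isocyanate or isothiocyanate.

The methyl member and the acetyl member share the same chain of six labelled atoms, C1, C7, C8, S2, C5 and N4, and change the same bonds along it. On the left-hand side of each reaction stands the allylic thiocyanate: C1 is an end methylene double-bonded to C7, C8 is a methylene joining C7 to S2, and S2 carries the cyano group, with C5 triple-bonded to N4. On the right-hand side stands the isothiocyanate. It has a new bond N4-C1, and S2-C8 is gone. C7-C1 drops to a single bond, C8-C7 rises to a double bond, C5-S2 rises to a double bond, and N4-C5 drops to a double bond. The one changed group is the substituent on C7: a methyl group in the methyl member, an acetyl group in the acetyl member. On both sides it sits on C7, an atom whose bonds change, next to C1 and C8.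

Structures are not part of the comparison: reactants and products are those optimised at B3LYP-D3(BJ)/def2-SVP for both levels; which member has the lower, that is the more negative, reaction energy is said only for differences above 1.0 kcal/mol; both reaction energies are defined alike: the difference between the reactant and the product, each at its lowest located minimum, with the left-hand side subtracted; neither the kind of energy nor the medium changes: each number is an electronic reaction energy in the gas phase.

The methyl member has a reaction energy of -12.9 kcal/mol at B3LYP/def2-SVP, the acetyl member one of -14.0 kcal/mol: the acetyl member is lower in reaction energy by 1.1 kcal/mol.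

At B3LYP-D3(BJ)/def2-SVP, -11.6 kcal/mol is computed as the reaction energy of the methyl member, -11.6 kcal/mol as that of the acetyl member, one and the same value to the tenth: no lower member is named.

The difference, the acetyl member's reaction energy less the methyl member's, is itself a reaction energy: that of a formal exchange, the acetyl member's reaction run forwards and the methyl member's run backwards.

Between B3LYP/def2-SVP and B3LYP-D3(BJ)/def2-SVP the shifts in reaction energy are +1.3 kcal/mol for the methyl member, +2.4 kcal/mol for the acetyl member; the difference was -1.1 kcal/mol and becomes 0.0 kcal/mol: a change of 1.1 kcal/mol.

The count for this class covers 206 pairs built from 148 reactions: this change of level shifts a reaction energy by 1.0 kcal/mol and the difference within a pair by 0.7 kcal/mol, median sizes; in eight pairs out of ten the difference changes by at most 1.4 kcal/mol; of 144 pairs with a lower member at B3LYP/def2-SVP, that member is still the lower at B3LYP-D3(BJ)/def2-SVP in 125, the other one in none, and the call is too close in 19; that count includes this pair.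

Looking ahead to the next pair of this class, no correction is applied: the difference at B3LYP/def2-SVP is taken over at B3LYP-D3(BJ)/def2-SVP, and eight times out of ten that misses by 1.4 kcal/mol or less; in 125 of the 144 ranked pairs the lower member stays the same; for a single reaction energy the median shift is 1.0 kcal/mol, above the difference's 0.7 kcal/mol yet under two times that; whether either level is right in itself, these counts do not say.

For this pair the rule is off by 1.1 kcal/mol, a miss within the 1.4 kcal/mol that covers eight pairs in ten; the acetyl member lies lower at B3LYP/def2-SVP, while at B3LYP-D3(BJ)/def2-SVP no lower member can be named.

How often such an estimate holds was counted on some computed cases of the class; for further cases it may hold less often.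

B3LYP-D3(BJ)/def2-SVP puts the reaction energies too low: on the same geometries ωB97M-V/def2-TZVP gives -3.8 kcal/mol for the methyl member and -3.3 kcal/mol for the acetyl member.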